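`Cl[C:3]([CH:8]=[CH2:9])=[CH2:4].O=C1C=C(Br)C(=O)[CH:1]=[CH:5]1>>O=C1C=C(Br)C(=O)[C@@H:1]2[CH2:9][CH:8]=[C:3](Cl)[CH2:4][C@H:5]12`

`F[C:3]([CH:8]=[CH2:9])=[CH2:4].O=C1C=C(Br)C(=O)[CH:1]=[CH:5]1>>O=C1C=C(Br)C(=O)[C@@H:1]2[CH2:9][CH:8]=[C:3](F)[CH2:4][C@H:5]12`

Each of the two reactions drawn here, read from left to right, is a Diels-Alder reaction.

The two structures differ in one atom: the chloro member carries chlorine on C3 of the diene, and the fluoro member carries fluorine on that same carbon. In each member the diene is a chain of four carbons, running C4, C3, C8, C9, with its double bonds at C3-C4 and C8-C9. The partner is the same in both reactions: a benzoquinone, that is, a six-membered ring with two carbonyl groups opposite each other, a bromine on one ring carbon, and the unsubstituted ring double bond C1-C5. Two bonds form, C9-C1 and C4-C5, and no bond breaks outright. C3-C4, C9-C8 and C1-C5 each drop to a single bond, and C8-C3 rises to a double bond. The halogen stands next to a reacting terminus: C3 forms neither new bond, and it is directly bonded to C4, which does. Each product holds a new six-membered ring of C1, C9, C8, C3, C4 and C5, fused at C1-C5 to the former quinone ring, which keeps both carbonyl groups and its bromine. The halogen remains on C3, now a carbon of the new ring's double bond.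

The numbers compared are electronic energies at B3LYP-D3(BJ)/def2-SVP; no structure is optimised anew in the solvent model: the geometries are the gas-phase ones; two barriers that lie 1.0 kcal/mol or less apart count as too close to call; the zero of both barriers is the separated molecules.

In the gas phase one finds a barrier of 5.8 kcal/mol for the chloro member and of 7.4 kcal/mol for the fluoro member, a gap of 1.6 kcal/mol with the chloro member as the lower.

In a conductor-like polarizable continuum model of acetonitrile, the chloro member has a barrier of 4.3 kcal/mol and the fluoro member one of 5.8 kcal/mol: the two lie 1.5 kcal/mol apart, and the chloro member has the lower barrier.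

Set against the gas phase, the conductor-like model of acetonitrile moves the chloro member's barrier by -1.5 kcal/mol and the fluoro member's by -1.6 kcal/mol; with its sign, as the fluoro member's barrier less the chloro member's, the gap reads +1.6 kcal/mol and then +1.5 kcal/mol: a move of 0.1 kcal/mol.

Taking the counted pairs of the class together, 3,459 pairs of 3,704 reactions, a gap moves by 0.4 kcal/mol in the median where a barrier moves by 0.8 kcal/mol (sizes alone), and by 1.0 kcal/mol or less in eight pairs of ten; the order that is called in the gas phase, in 2,014 pairs, stands in the conductor-like model of acetonitrile in 1,714, is turned round in 3 and is too close to call in 297; this pair is one of those counted.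

For a further pair of this class, the gap in the conductor-like model of acetonitrile is usually found within 1.0 kcal/mol of the gap in the gas phase; a barrier by itself moves by 0.8 kcal/mol in the median, at least twice as far as a gap (0.4 kcal/mol); these numbers are on the change of medium alone, not on how true the continuum model is.

Worked on this pair: a move of 0.1 kcal/mol, within the allowance of 1.0 kcal/mol; the chloro member has the lower barrier in the gas phase and in the conductor-like model of acetonitrile alike: the order holds.

How often such an estimate holds was counted on some computed cases of the class; for further cases it may hold less often.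

B3LYP-D3(BJ)/def2-SVP puts the gas-phase barriers too low: on the same geometries ωB97M-V/def2-TZVP gives 13.0 kcal/mol for the chloro member and 14.2 kcal/mol for the fluoro member.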